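I look at the drawing first: `C[N:3]=[N+:1]=[N-:9].C[C:4]#[C:5]C1CCC1>>C[n:3]1[n:1][n:9][c:5](C2CCC2)[c:4]1C`. N3 of the azide carries a methyl group. N9 is the bare end of that azide, and N1 stands between them. C4 carries a methyl group, and C5 carries the cyclobutyl group. Two bonds form: N3-C4 and N9-C5. The new ring has five atoms: N3, N1, N9, C5 and C4.

The step drawn here, read from left to right, is a 1,3-dipolar cycloaddition of an azide to an alkyne.

Before any number, I recall what a forecaster made of these structures. The forecaster reasoned that the azide should bend and the alkyne should distort on the way to the ring. It judged that the frontier orbitals should match poorly. It reasoned that the alkyl groups should do little to polarize the system. The forecaster thought the groups beside the new bonds should add to the barrier. The forecaster expected a strongly exothermic step, with two sigma bonds replacing two pi bonds. It reasoned that the aromatic product should add to that gain.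

Now I need a reference point. Unless the sentence names something else, read every energy as electronic energy at ωB97M-V/def2-TZVP on geometries from B3LYP-D3(BJ)/def2-SVP in the gas phase and every barrier as measured from the separated molecules. The calculation gives a barrier of 21.1 kcal/mol above the separated molecules, in electronic energy at ωB97M-V/def2-TZVP//B3LYP-D3(BJ)/def2-SVP in the gas phase. On the height of the climb, the blind forecast of 26.0 kcal/mol for the barrier in electronic energy above the separated molecules at ωB97M-V/def2-TZVP//B3LYP-D3(BJ)/def2-SVP in the gas phase proved 4.9 kcal/mol too high.

I stay on the same saddle point and change the kind of energy. Zero-point energy comes in, and I read a barrier of 21.9 kcal/mol above the separated molecules, in electronic energy with zero-point energy at ωB97M-V/def2-TZVP//B3LYP-D3(BJ)/def2-SVP in the gas phase. The barrier, counted from the separated molecules, moves by 0.8 kcal/mol when electronic energy with zero-point energy takes the place of electronic energy at B3LYP-D3(BJ)/def2-SVP in the gas phase: the two values count as about the same.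

The enthalpy of activation is the enthalpy of the saddle point minus the enthalpy of the separated molecules. For this step I get a barrier of 21.4 kcal/mol above the separated molecules, in enthalpy at ωB97M-V/def2-TZVP//B3LYP-D3(BJ)/def2-SVP in the gas phase.

Free energy comes next, and I write down a barrier of 34.6 kcal/mol above the separated molecules, in free energy (harmonic, 1 atm) at ωB97M-V/def2-TZVP//B3LYP-D3(BJ)/def2-SVP in the gas phase. The barrier, counted from the separated molecules, rises by 13.5 kcal/mol when free energy (harmonic, 1 atm) takes the place of electronic energy at B3LYP-D3(BJ)/def2-SVP in the gas phase. I turn to the low modes and note a barrier of 34.9 kcal/mol above the separated molecules, in free energy (low modes after Grimme, 1 atm) at ωB97M-V/def2-TZVP//B3LYP-D3(BJ)/def2-SVP in the gas phase. The standard state is the remaining choice. I note a barrier of 32.7 kcal/mol above the separated molecules, in free energy (harmonic, 1 M) at ωB97M-V/def2-TZVP//B3LYP-D3(BJ)/def2-SVP in the gas phase and a barrier of 33.0 kcal/mol above the separated molecules, in free energy (low modes after Grimme, 1 M) at ωB97M-V/def2-TZVP//B3LYP-D3(BJ)/def2-SVP in the gas phase.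

Now I keep the geometries and change the level. One set of structures, the saddle point and the minima on both sides as optimised at B3LYP-D3(BJ)/def2-SVP, gives a barrier in electronic energy above the separated molecules in the gas phase of 15.5 kcal/mol at B3LYP-D3(BJ)/def2-SVP, 20.9 kcal/mol at B3LYP/6-31G(d), 14.6 kcal/mol at B3LYP-D3(BJ)/6-31G(d), 23.5 kcal/mol at ωB97X-D/def2-TZVP and 21.1 kcal/mol at ωB97M-V/def2-TZVP. I hold each one against the geometry's own level, one at a time. From B3LYP-D3(BJ)/def2-SVP to B3LYP/6-31G(d)//B3LYP-D3(BJ)/def2-SVP the barrier, counted from the separated molecules, rises by 5.4 kcal/mol; both barriers are in electronic energy in the gas phase. From B3LYP-D3(BJ)/def2-SVP to B3LYP-D3(BJ)/6-31G(d)//B3LYP-D3(BJ)/def2-SVP the barrier, counted from the separated molecules, moves by 0.9 kcal/mol: the two values count as about the same; both barriers are in electronic energy in the gas phase. From B3LYP-D3(BJ)/def2-SVP to ωB97X-D/def2-TZVP//B3LYP-D3(BJ)/def2-SVP the barrier, counted from the separated molecules, rises by 8.0 kcal/mol; both barriers are in electronic energy in the gas phase.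

Where does the step lead? The path has a -70.4 kcal/mol reaction energy between the minima at the two ends of the path, in electronic energy at ωB97M-V/def2-TZVP//B3LYP-D3(BJ)/def2-SVP in the gas phase. The geometry's own level gives a -68.4 kcal/mol reaction energy between the minima at the two ends of the path, in electronic energy at B3LYP-D3(BJ)/def2-SVP in the gas phase. The separated sides show a -74.9 kcal/mol reaction energy between the separate, relaxed molecules of the two sides, in electronic energy at ωB97M-V/def2-TZVP//B3LYP-D3(BJ)/def2-SVP in the gas phase. The blind forecast of -57.0 kcal/mol for the reaction energy in electronic energy between the separate, relaxed molecules of the two sides at ωB97M-V/def2-TZVP//B3LYP-D3(BJ)/def2-SVP in the gas phase proved 17.9 kcal/mol too high.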